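`C[S@:2](=[O:3])[C:5]1([CH2:1]c2ccccc2)CCC1`

Which bonds have to be made and broken? H1-O3, H1-C1 and C5-S2 are the ones at stake in `C[S@:2](=[O:3])[C:5]1([CH2:1]c2ccccc2)CCC1>>C[S:2][OH:3].c1ccc([CH:1]=[C:5]2CCC2)cc1`. As drawn, from left to right, this step is a sulfoxide syn elimination.

What is the molecule on the left? It is a sulfoxide, `C[S@:2](=[O:3])[C:5]1([CH2:1]c2ccccc2)CCC1`. S2 bears a methyl group, the doubly bonded O3 and C5, and it is drawn with a defined configuration. C5 belongs to a cyclobutane ring and also bears C1, a benzylic methylene carbon. One of the two hydrogens on C1 is H1, and C1 carries the phenyl group.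

What stands on the right? There are two separate molecules: methanesulfenic acid, `C[S:2][OH:3]`, and the alkene benzylidenecyclobutane, `[CH:1](=[C:5]1CCC1)c1ccccc1`. In the acid, S2 bears the methyl group and has a single bond to O3, and O3 bears the former H1. In the alkene, C1 bears the phenyl group and one hydrogen.

Which bonds are new, and which are gone? H1 passes from C1 to O3: H1-O3 forms and H1-C1 breaks. C5-S2 breaks as well, which parts the sulfur from the carbon skeleton. C1-C5 rises to a double bond, and the sulfur-oxygen bond is drawn double on the left and single on the right.

One set of geometries, optimised at B3LYP-D3(BJ)/def2-SVP, serves both levels; by reaction energy is meant the difference between the separate, relaxed molecules of the two sides; the energies are electronic, in the gas phase. At B3LYP-D3(BJ)/def2-SVP this step's reaction energy is 11.2 kcal/mol; at ωB97M-V/def2-TZVP it is 18.5 kcal/mol; that is a shift of +7.3 kcal/mol. Among the 121 steps counted for this class, shifts run from +4.6 kcal/mol to +7.3 kcal/mol in eight cases of ten, with a median of +6.0 kcal/mol; this step is among those counted and lies at the upper end of that span. As to a further step of the class, its reaction energy at B3LYP-D3(BJ)/def2-SVP plus 6.0 kcal/mol stands for the one at ωB97M-V/def2-TZVP, allowing 1.4 kcal/mol, as far as that span reaches from the median; what the margin covers is the shift's spread among the counted steps, not the error of either level. On this step: 11.2 kcal/mol plus 6.0 kcal/mol gives 17.2 kcal/mol, where ωB97M-V/def2-TZVP gives 18.5 kcal/mol; the difference, 1.3 kcal/mol, is inside the margin; if the 6.0 kcal/mol is left out, the gap comes to 7.3 kcal/mol.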